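Look at the groups on the reacting atoms in `C=C[N:4]=[N+:7]=[N-:3].c1coc([C:8]#[CH:5])n1>>C=C[n:4]1[n:7][n:3][c:8](-c2ncco2)[cH:5]1`. As drawn, from left to right, this step is a 1,3-dipolar cycloaddition of an azide to an alkyne. What sits on N4? A vinyl group: the azide chain N4, N7, N3 is bonded through N4 to a carbon of a carbon-carbon double bond, with a formal plus charge drawn on N7 and a formal minus charge on the end atom N3. And the alkyne? C5 is its end carbon and carries a hydrogen, while C8 carries an oxazole ring, joined through the ring carbon between the ring oxygen and the ring nitrogen. Which way round are the partners drawn? N4-C5 forms and N3-C8 forms, in the same step. What do you find in the product? Read its new ring as N4, N7, N3, C8, C5 and back to N4: five atoms, a triazole, drawn with no formal charges. N4-N7 and N7-N3, each drawn double in the azide, and C5-C8, drawn triple in the alkyne, are all ring bonds there. Every structure stays as optimised in the gas phase; a solvent model changes the energy alone; the zero of every barrier is the separated molecules; the level is B3LYP-D3(BJ)/def2-SVP throughout, and the kind of energy is electronic. From the gas phase to a conductor-like polarizable continuum model of toluene this step's barrier goes from 14.4 kcal/mol to 14.8 kcal/mol; the shift with the change of medium is +0.4 kcal/mol. Across the 486 steps counted in this class, eight of ten shifts lie from +0.6 kcal/mol to +1.7 kcal/mol, around a median of +1.1 kcal/mol; this step, itself counted, lies below that span. If a further step of this class is in question, to get the barrier in the conductor-like model of toluene, add 1.1 kcal/mol to the one in the gas phase, the margin being 0.6 kcal/mol, the farthest that the span runs from its median; the margin speaks of the shift alone and leaves open whether the continuum model is right; more than half of the median shift is margin here (0.6 kcal/mol of 1.1 kcal/mol): the direction carries to a further step, the size much less so. Taking this step as the case, 14.4 kcal/mol plus 1.1 kcal/mol is 15.5 kcal/mol, and the calculation in the conductor-like model of toluene has 14.8 kcal/mol, and that leaves 0.7 kcal/mol, outside the margin; without the 1.1 kcal/mol of the rule the gap is 0.4 kcal/mol, the smaller of the two: here the 1.1 kcal/mol takes the estimate further off.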